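What could the forecaster see? The structures of both reactants and the bonds that change. What could it not see? Any energy or any length from the calculation. Here is the step as drawn: `Cn1c(C[N@@H+:9](C2(c3ccc(C(=O)O)cc3)COC2)[C@:8](Oc2ccccc2)(OC(C)(C)C)[O-:4])cc2c(Cl)c(Cl)ccc21.c1[nH:6][c:1](ccc1)=[O:5]>>O=C(c1ccc(cc1)C1([N:9]([C@:8](OC(C)(C)C)([OH:4])Oc2ccccc2)Cc2cc3c(ccc(c3Cl)Cl)n2C)COC1)O.c1c[c:1]([OH:5])[n:6]cc1`

In the substrate N9 bears H9 and a formal positive charge, while C8 bears O4 with a formal negative charge. C8 also carries a phenoxy group and a tert-butoxy group. Besides C8 and H9, N9 carries a methylene group and a four-membered ring containing one oxygen. In the pyridone H6 sits on N6, and O5 is doubly bonded to C1. Two bonds form, O4-H6 and H9-O5, and two break, N9-H9 and N6-H6. In the products O4 bears the former H6, O5 bears the former H9, and N6 carries no hydrogen.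

As drawn, the step is a proton relay through 2-pyridone which converts a zwitterionic tetrahedral adduct into the neutral form.

What has to be known to place a barrier from this drawing alone? How strongly does O4 pull on H6, and how readily does N9 give up H9? The forecaster reasoned that the charge-separated substrate would be poorly stabilised in the gas phase. It reasoned that the alkoxide would be a far stronger base than the nitrogen anion of the pyridone. The neighbouring oxygens and the positive nitrogen should temper that basicity somewhat. The ammonium should be a fairly good acid. The forecaster expected H6 to move first, since neutralising the alkoxide should be the most favourable part. A pyridonate-like ring would then pull H9 from N9. The forecaster pictured a transition state with H6 close to O4 and with a stretched bond to N6. The remaining cost would come mainly from the motion of H9 and from reorganisation of the ring.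

What kind of calculation stands behind the answers?

The source of the energies and geometries is a neural network potential, OrbMol v2. Gas-phase electronic energy is meant, measured from the reactant-side minimum; at the reactant end the molecules lie together as a single complex.

What is the energy balance of the step? The computation finds a reaction energy of -6.3 kcal/mol between the two end minima, the products staying together as one complex. And how high is the barrier itself? The relay has a 6.3 kcal/mol barrier. The blind forecast of 3.0 kcal/mol for the barrier proved 3.3 kcal/mol too low. The barrier is counted from one arrangement and conformer of the partners, and a lower one may exist.

Next come the bonds, and judging how far each has changed needs a yardstick. Bond orders are Wiberg's, by GFN2-xTB.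

Which atom has the firmer claim on H9 in the transition structure? The structure there has a bond order of 0.39 for N9-H9 at the saddle and a bond order of 0.47 for H9-O5. Do the distances say the same thing? On the nitrogen side the geometries have N9-H9 of length 1.04 Å at the reactant end of the path and N9-H9 measuring 1.35 Å at the transition state. On the oxygen side they have H9-O5 at 0.98 Å at the path's end and H9-O5 measuring 1.19 Å at the transition state.

What about the heavier atoms around the relay? The saddle point shows a bond order of 1.23 for C8-O4, a bond order of 0.82 for N9-C8 and a bond order of 1.33 for O5-C1.

Now H6. How much of its bond to N6 remains at the transition state? The computed structure has a bond order of 0.72 for N6-H6. The geometries add N6-H6 measuring 1.03 Å at the path's start and N6-H6 measuring 1.08 Å at the saddle. The forecast of 1.48 Å for N6-H6 lay 0.40 Å too long.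

And how much contact does O4 have with H6? The same structure has a bond order of 0.16 for O4-H6. The two geometries that answer this have an O4-H6 separation of 1.00 Å in the path's last minimum and O4-H6 measuring 1.51 Å at the saddle point. The guess of 1.06 Å for O4-H6 came out 0.45 Å too short. The expectation that H6 would move first did not hold, since the transfer of H9 is further along at the saddle. The potential approximates ωB97M-V/def2-TZVPD. The energy of the saddle point was lowered by three tenths of a kcal/mol, a shift fitted to DFT on related steps. Zero-point energy is left out of the electronic energies, and a hydrogen moves in this step. The drawing leaves out a hydrogen bond from the former H9 to a bridging oxygen of the substrate, present at the end.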